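I begin where the forecaster began, with the structures on both sides of this step: `CC(C1(CCCCC1)[N:9]1CCC2(CC1)[C@H](CNC2=O)c1ccccc1)C.[CH3:8][Cl:3]>>CC(C)C1([N@+:9]2([CH3:8])CC[C@@]3(CC2)C(=O)NC[C@@H]3c2ccccc2)CCCCC1.[Cl-:3]`. The forecaster pictured the lone pair on N9 attacking C8 from the back. The forecaster pictured chloride leaving along the same line.

As drawn, the step is an SN2 attack on an alkyl halide by a tertiary amine.

I read the drawing for myself. On the left, N9 has three carbon neighbours. Two of them lie in its six-membered ring. The third lies in a six-membered carbon ring and also bears an isopropyl group. C8 is the methyl carbon, joined to Cl3. On the right, N9 carries a positive charge and Cl3 stands alone as chloride. N9-C8 forms. C8-Cl3 breaks. I keep those two bonds in view.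

Now the forecaster's reasoning on the energy. The forecaster reasoned that a neutral pair would have to become an ion pair. It reasoned that much of the stretching of the carbon-chlorine bond should come before the ions gained from their attraction. The forecaster pictured the incoming methyl group pressing against the isopropyl group and the ring hydrogens. It expected that pressure to raise the barrier above that of a simple trialkylamine. The forecaster argued that the large framework should help stabilise the developing charges. It reasoned that the alkyl groups should make the nitrogen electron-rich. The forecaster concluded with one figure for the barrier from these opposing arguments. The forecaster expected a clear stretch of the carbon-chlorine bond. It expected the same pressure to keep the forming nitrogen-carbon bond longer than in an unhindered amine.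

I turn to the calculation.

OrbMol v2 (a neural network potential) provided energies and structures.

One convention comes next: values are gas-phase electronic energy, counted from the two partners' complex, except where stated.

How high is the step? The calculation puts it at a barrier of 37.0 kcal/mol. The blind guess of 29.0 kcal/mol for the barrier lay 8.0 kcal/mol too low. The barrier comes from one initial conformer.

I move on to the bonds, and I need one more convention: GFN2-xTB yielded charges and Wiberg bond orders. The saddle point shows an N9-C8 bond order of 0.45 at the saddle point beside a C8-Cl3 bond order of 0.46.

Now the lengths, one bond at a time. I take the breaking bond. The reactant side has C8-Cl3 measuring 1.79 Å at the reactant end of the path. The saddle point has C8-Cl3 at 2.38 Å at the saddle point. The guess of 2.38 Å for C8-Cl3 turned out right to the printed digit.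

I take the forming bond. The product side has N9-C8 at 1.51 Å at the end of the path. The saddle point has N9-C8 measuring 1.98 Å at the saddle. The guess of 2.02 Å for N9-C8 came out 0.04 Å too long. The potential was trained to match ωB97M-V with def2-TZVPD.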